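`[CoH:3]<-1(<-[CH2:4]=[CH:1]1Cn1ncc2n(c1=O)c(Cc1ccccc1)nc2C)(<-[C-]#[O+])(<-[P:2](c1ccccc1)(C)C)<-[C-]#[O+]`

Next to the cobalt sit a hydride, H3, and a side-on terminal alkene, C1-C4, whose inner carbon carries a methylene link to a fused pair of rings bearing benzyl and methyl groups: `[CoH:3]<-1(<-[CH2:4]=[CH:1]1Cn1ncc2n(c1=O)c(Cc1ccccc1)nc2C)(<-[C-]#[O+])(<-[P:2](c1ccccc1)(C)C)<-[C-]#[O+]>>[Co:3](<-[C-]#[O+])([CH2:4][CH2:1]Cn1c(=O)n2c(c(C)nc2Cc2ccccc2)cn1)(<-[C-]#[O+])<-[P:2](C)(C)c1ccccc1`. In the starting complex Co3 bears dimethylphenylphosphine and two carbon monoxide ligands. The step is a hydride shift from cobalt to the inner carbon of a bound alkene. Read the alkene as the acceptor and the hydride as the traveller in what follows. At the start the alkene is already lined up with the bond from Co3 to H3. OrbMol v2 (a neural network potential) supplied the energies and geometries; OrbMol v2 approximates ωB97M-V/def2-TZVPD, and a small network trained at this level on similar steps corrected energies and geometries alike. At the start P2 stands beside H3 on Co3, and at the end it still stands beside H3.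

The forecaster had the drawing, the kind of step, the method and a note on the starting form, and no number. The forecaster reasoned that little reorganisation was needed, with H3 only having to slide across to C1 while C4 tightened into a true metal-carbon sigma bond. It judged such migrations on electron-rich late metal hydrides easy in general, as the spherical orbital of hydrogen can bond to both partners at once. It weighed the phosphine next, reasoning that this stronger donor made the hydride somewhat more hydridic but also held the alkene more firmly by back-donation and added mild crowding, and it settled on a modest barrier. It expected the heterocyclic methylene group on C1 to slow hydride delivery only slightly, as that group sat away from the metal and acted mainly through sterics and weak induction. It saw the product as an unsaturated alkyl that had lost the donation of the alkene, and it reasoned that the strong new carbon-hydrogen bond, with a beta agostic contact or a weak heterocycle contact repaying the vacant site in part, made the step mildly downhill. From a low barrier and slight exothermicity it expected an early to middling saddle point, with H3 still near Co3 and C1-H3 still long.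

Barriers count from the starting minimum, as gas-phase electronic energy. On that scale this step has a 2.2 kcal/mol barrier. The barrier rests on one initial conformer. On the barrier the forecaster gave 8.0 kcal/mol, which is 5.8 kcal/mol too high. Turning to the overall energy, the end lies 7.6 kcal/mol below the start, which leaves a barrier of 9.8 kcal/mol for the way back. The guess of -6.0 kcal/mol for end minus start was 1.6 kcal/mol too high.

The drawn end is a cobalt alkyl, with C4 bonded to Co3 and C1 carrying the former H3 as well as the methylene link. Both carbon monoxide ligands stay on Co3 there, as does the phosphine. C1-H3 forms while Co3-H3 and Co3-C1 turn into an agostic contact. The drawing leaves it out, but at the end H3 and C1 are still held by Co3, an agostic contact. Now the lengths, beginning with the new bond: at the saddle point C1-H3 is 1.65 Å, in the product form 1.17 Å. On C1-H3 in the transition state the forecaster said 1.75 Å, which is 0.10 Å too long. For the departing hydride, Co3-H3 is 1.48 Å in the reactant form, 1.50 Å in the transition state and 1.76 Å in the product form. On Co3-H3 at the saddle the forecaster offered 1.53 Å, which is 0.03 Å too long. Around the alkene, Co3-C1 runs from 2.21 Å through 2.13 Å in the transition structure to 2.22 Å; at the saddle point Co3-C4 is 2.08 Å, in the product form 1.95 Å. C1-C4 is 1.37 Å in the reactant form, 1.40 Å at the transition state and 1.50 Å in the product form. Co3-P2 is 2.18 Å in the reactant form, 2.20 Å in the transition state and 2.23 Å in the product form. At the saddle point the angle Co3-H3-C1 comes to 85°.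

Some limits belong in your notes. In one direction, forward or back, the barrier is near the method's error. The electronic energies include no zero-point energy, while a hydrogen moves in this step. All three points were calculated with paired spins, as a singlet. Forms with the ligands rearranged were not computed. No other reactive group of the molecule was examined. Just this step of the cycle was computed. The calculation did not choose which carbon ends on cobalt; the drawing set it.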